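The bonds to be broken and remade are set out by the labels in `CC(C)O/C=[C:9]1/[CH2:3][C:1](=O)[O:5]1>>CC(C)OC=[C:9]=[CH2:3].O=[C:1]=[O:5]`: C3-C1 breaks, O5-C9 breaks, C3-C9 rises to a double bond and C1-O5 rises to a double bond. As drawn, from left to right, this step is a loss of carbon dioxide from a 4-alkylidene beta-lactone to an allene.

The reactant `CC(C)O/C=[C:9]1/[CH2:3][C:1](=O)[O:5]1` contains a four-membered ring of C1, C3, C9 and O5. In that ring C1 is a carbonyl carbon: it bears an exocyclic oxygen through a double bond and is joined to the ring oxygen O5 and to the methylene carbon C3. O5 links C1 to C9, so the ring holds an ester group. C3 carries two hydrogens and no other substituent. C9 bears an exocyclic double bond to a carbon that carries one hydrogen and an isopropoxy group. That carbon has no label, and none of its bonds stands among the bonds that change.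

The atoms can now be followed through to the two products, one reactant giving two molecules. C1 departs with O5 and the carbonyl oxygen as carbon dioxide, `O=[C:1]=[O:5]`, in which C1 has a double bond to each oxygen. C9 and C3 remain in the organic product `[CH2:3]=[C:9]=COC(C)C`. There C9 is the central carbon of the allene, with double bonds to C3 and to the carbon bearing the isopropoxy group. C3 ends as a terminal methylene group, and the isopropoxy group stands at the opposite end of the allene. Read off the drawn structures, two bonds break and none forms between atoms that were apart. The four ring atoms divide into two pairs, C1 with O5 and C3 with C9. The bonds that break, C3-C1 and O5-C9, are two ring sides that share no atom, and the remaining two ring sides are those that rise to double bonds. How far have C3-C1 and O5-C9 come at the saddle point of this path?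

Energies are electronic, at B3LYP-D3(BJ)/def2-SVP in the gas phase, counted from the minimum at the reactant end of the path; how far a bond has come means the share made of its change in Wiberg bond order between the path's two ends. 47.5 kcal/mol up to the saddle point, -4.2 kcal/mol from end to end of the path. The saddle point in numbers: C3-C1 1.81 Å (bond order 0.53) and O5-C9 2.18 Å (bond order 0.18). The 39 steps of its class, computed alike, have a median of 61% for how far the two breaking bonds have come at the saddle point, and eight of ten lie between 60% and 63%; here it is 62% on the mean: this step lies at the upper edge of that span, within a point of its end. Cut in two at their median reaction energy, -3.5 kcal/mol, these steps stand so: the more downhill half has its saddle points at a median of 62%, the other half at 61%: within a point of each other: in this class the two halves do not part; this step is of the more downhill half. Beside two other classes computed alike, from the most downhill on, each with its median reaction energy and the median of how far the bonds have come at its saddle points: a Curtius rearrangement, 223 steps: -47.6 kcal/mol, 34%; a 1,3-dipolar cycloaddition of a nitrile sulfide to a carbonyl group, 60 steps: -23.5 kcal/mol, 32%; this step's class, 39 steps: -3.5 kcal/mol, 61%. Over the steps of this step's class the bond in C3-C1's place is the further along at the saddle point in 0 of every 100, the one in O5-C9's place in 97; in 3 the two are level or no call can be made; in this step O5-C9 is the further along. Within 2 points of the median of this step's class: there lie eight of ten or more of its steps, and so much a next step of the class has to allow for. At the more reliable ωB97M-V/def2-TZVP the median reaction energy for the Curtius rearrangement would be about -56 kcal/mol in place of -47.6 kcal/mol. At ωB97M-V/def2-TZVP the median reaction energy for the 1,3-dipolar cycloaddition of a nitrile sulfide to a carbonyl group would be about -36 kcal/mol in place of -23.5 kcal/mol.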